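Take the reaction as drawn: `Oc1ccc(-c2sc3cc(O)ccc3c2[CH:9]=[O:6])cc1.C/[CH:11]=[CH:3]/[N:10]1CCC[C@H]1[C:1](=O)[OH:7]>>C[C@@H:11]([C@@H:9](c1c(-c2ccc(O)cc2)sc2cc(O)ccc12)[OH:6])/[CH:3]=[N+:10]1/CCC[C@H]1[C:1](=O)[O-:7]`. What sits at the reacting atoms? On the left, C9 is the aldehyde carbon, double-bonded to O6 and attached to the sulfur-containing five-membered ring of the substrate. In the propanal proline enamine, C11 carries a methyl group and is double-bonded to C3, and C3 is bonded to N10, the nitrogen of a five-membered ring. The ring carbon next to N10 carries the carboxylic acid group, made up here of C1, O7 and H7, plus the second oxygen. The drawing shows an addition of a proline enamine to an aldehyde.

Which bonds change as drawn? C9-C11 forms, O6-H7 forms, and H7-O7 breaks. C3-C11 drops to a single bond, N10-C3 rises to a double bond, and O6-C9 drops to a single bond. On the right, N10 carries a positive charge and O7 a negative one.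

How high is the barrier of this step? And does one number answer that? Let us fix the terms: numbers mean electronic energy, gas phase, with barriers from the separated molecules, unless said otherwise. Geometries and energies come from OrbMol v2, a neural network potential. In the calculation, the step has a barrier of 2.2 kcal/mol above the separated molecules, in electronic energy. Only one starting conformer was followed.

Now change the kind of energy. In the treatment of low modes after Grimme, each vibration's entropy lies between that of a harmonic oscillator and that of a free rotor, the softer the vibration the closer to the rotor, while zero-point energy and enthalpy stay harmonic. Going over to free energy, you get a barrier of 19.9 kcal/mol above the separated molecules, in free energy (298 K, 1 atm, low modes after Grimme). Put as a shift, the barrier, counted from the separated molecules, rises by 17.7 kcal/mol when free energy takes the place of electronic energy. Most of that rise is the price of joining two freely moving molecules into one.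

From where is the barrier counted? Two partners offer you two zeros. The same saddle point also has a barrier of 15.7 kcal/mol above the complex of the two partners, in electronic energy. Counted from the complex of the two partners the barrier in electronic energy is 13.5 kcal/mol higher than counted from the separated molecules. In free energy, you can quote a barrier of 18.3 kcal/mol above the complex of the two partners, in free energy.

And where does the step lead? The calculation shows a reaction energy of 3.2 kcal/mol between the minima at the two ends of the path (a count from the complex of the reactants, not from the separated molecules), in electronic energy. The potential learned to reproduce ωB97M-V/def2-TZVPD energies and forces. To match DFT on steps of this kind, the energy of the saddle point was lowered by three tenths of a kcal/mol.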